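What can be read off the drawing alone? In `C=[C:1]([N:8]=[C:2](C)C)[C:7](N)=O` the carbon C1 carries three things: a terminal methylene group through a double bond, the imine nitrogen N8, and the carbamoyl carbon C7. N8 is doubly bonded to C2, which bears two methyl groups. C7 holds its carbonyl oxygen and an amino group. In the product `C=[C-:1][N+:8]([C:7](N)=O)=[C:2](C)C` the carbamoyl group sits on nitrogen. So C7-N8 forms and C7-C1 breaks, C1 is drawn with a negative formal charge and N8 with a positive one. C1, C7 and N8 are the reacting atoms, and they make a ring of three atoms at the transition state.

What would one say before any number is at hand? The forecaster pictured the carbamoyl carbon bridging C1 and N8 on its way across. It reasoned that the lone pair on nitrogen would reach for the carbonyl carbon, so that the new bond should develop earlier and the old bond should let go afterwards. The forecaster argued that a product with separated charges should lie high above the neutral reactant, so the transition state was expected to be late. It thought that the bridged arrangement would itself be the transition state, and it expected one stage with no stop on the way. The forecaster judged that ring geometry, charge separation and lost conjugation of the amide should make the barrier high, and it guessed a value for it.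

Before any of this can be tested, two conventions have to be known. On the energies: unless something else is named, an energy here is an electronic energy at B3LYP-D3(BJ)/def2-SVP in the gas phase, and a barrier is counted from the minimum at the reactant end of the path. On the bonds: the bond orders are of Wiberg's kind, in the IAO basis.

Where do the migrating carbon and its two partners stand in the opening part of the stretch? The calculation gives this answer: 25% into the stretch of the path in which the bonds change, the electronic energy at B3LYP-D3(BJ)/def2-SVP in the gas phase stands at 39.5 kcal/mol above the minimum at the reactant end of the path; C7-N8 is 2.05 Å long (bond order 0.09), C7-C1 is 1.58 Å long (0.87).

How high is the top of the path? The calculation gives a barrier of 71.1 kcal/mol in electronic energy above the minimum at the reactant end of the path at B3LYP-D3(BJ)/def2-SVP in the gas phase. A second level on the same geometries gives a barrier of 74.6 kcal/mol in electronic energy above the minimum at the reactant end of the path at ωB97M-V/def2-TZVP//B3LYP-D3(BJ)/def2-SVP in the gas phase. On the height: the blind forecast of 45.0 kcal/mol for the barrier in electronic energy above the minimum at the reactant end of the path at B3LYP-D3(BJ)/def2-SVP in the gas phase came out 26.1 kcal/mol too low.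

Where on the path does that top lie? By the calculation, the transition state comes at 63% of the stretch of the path in which the bonds change. On the position: the blind forecast that the transition state would be late holds: judged by how far the bond changes have come, the transition state is late.

What does the ring of three atoms look like beyond the top, on the product side? There the distances from C7 to its old and its new partner are the things to look at, and 74% into the stretch of the path in which the bonds change, the electronic energy at B3LYP-D3(BJ)/def2-SVP in the gas phase stands at 67.8 kcal/mol above the minimum at the reactant end of the path; C7-N8 is 1.53 Å long (bond order 0.77), C7-C1 is 2.02 Å long (0.23).

Does the path pause anywhere between the two ends? On the shape of the path: the blind forecast that the path would run in one stage holds: along the path the bonds change in one stage.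

The remaining question is the sequence of the two bond changes. The calculation offers two marks for it: C7-N8 is half changed at 52% of the stretch of the path in which the bonds change, and C7-C1 is half changed at 63% of that stretch. On the sequence: the blind forecast that C7-N8 would change before C7-C1 along the path has the numbers leaning in its favour: they put C7-N8 ahead, though not by enough on every measure for a firm call.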